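`[N-:3]=[N+:2]=[O:7].CN(C)C(=O)[C:9](C)=[CH2:5]`

O7-C9 and N3-C5 are the two bonds to be made in `[N-:3]=[N+:2]=[O:7].CN(C)C(=O)[C:9](C)=[CH2:5]>>CN(C)C(=O)[C@:9]1(C)[O:7][N:2]=[N:3][CH2:5]1`, and none is drawn as broken.

The step drawn here, read from left to right, is a 1,3-dipolar cycloaddition of nitrous oxide to an alkene.

What does each molecule bring to these bonds? Nitrous oxide, `[N-:3]=[N+:2]=[O:7]`, is a chain of three atoms: N3, N2 and O7, with N2 in the middle. N2 carries the positive formal charge and N3 the negative one. The alkene `[CH2:5]=[C:9](C)C(=O)N(C)C` has its double bond between C5 and C9. C5 is a methylene end, and C9 carries a methyl group and the carbonyl carbon of a dimethylamide group.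

What becomes of the double bonds at the reacting atoms? O7-N2 drops to a single bond, and C9-C5 drops to a single bond.

What does the product look like? In `CN(C)C(=O)[C@@:9]1(C)[CH2:5][N:3]=[N:2][O:7]1`, a five-membered ring holds C9, O7, N2, N3 and C5, and the formal charges are gone. C9 has four different neighbours, namely O7, C5, the methyl group and the carbonyl carbon, and it is drawn in one configuration.

Every barrier is taken from the separated molecules; the structures are the gas-phase ones throughout, and a solvent model is laid on them in single-point calculations; the level is B3LYP-D3(BJ)/def2-SVP throughout, and the kind of energy is electronic.

This step's barrier stands at 25.6 kcal/mol in a conductor-like polarizable continuum model of acetonitrile and at 23.7 kcal/mol in the SMD (solvation model based on density) continuum model of acetonitrile; that makes a shift of -1.9 kcal/mol.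

With 284 steps of this class counted, the same change of model shifts the barrier by -1.5 kcal/mol in the median, and by -1.9 kcal/mol to -1.2 kcal/mol in eight of ten; this step belongs to those counted and lies at the lower edge of that span.

For a further step that belongs to this class, take 1.5 kcal/mol off its barrier in the conductor-like model of acetonitrile to estimate the one in the SMD model of acetonitrile, in most cases within 0.4 kcal/mol (so far does the span reach from its median); such a margin leaves each model's own error aside.

Worked through for this step, 25.6 kcal/mol less 1.5 kcal/mol equals 24.1 kcal/mol; the calculation in the SMD model of acetonitrile gives 23.7 kcal/mol; the two lie 0.4 kcal/mol apart, inside the margin; with nothing taken off the gap would be 1.9 kcal/mol.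

How often such an estimate holds was counted on some computed cases of the class; for further cases it may hold less often.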